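Let us put the reaction on the board: `c1c([C@H](Nc2ccccc2)C[CH:7]=[CH2:6])coc1.[N+:4](#[C:8]c1ccc(F)cc1)[O-:5]>>c1cccc(c1)N[C@H](C[C@H:7]1[O:5][N:4]=[C:8]([CH2:6]1)c1ccc(F)cc1)c1ccoc1`. Read left to right, the step is a cycloaddition of a nitrile oxide to a terminal alkene.

We begin with the groups around the reacting atoms. In the substrate, C6 is a bare methylene end of the alkene, and C7 carries the one substituent, a methylene group. The next carbon along is a stereocentre bearing a phenylamino group and a furan ring. In the fluorophenyl nitrile oxide, C8 bears the fluorophenyl ring, with its fluorine para to C8. N4 sits between C8 and O5, with a formal plus on N4 and a formal minus on O5.

Now we compare the two sides. C6-C8 forms, joining the methylene end to the carbon of the nitrile oxide. C7-O5 forms as well. The product holds a new five-membered ring with one oxygen and one nitrogen in it. C6-C7 becomes single. C8-N4 is drawn triple on the left and double on the right, and N4-O5 is drawn single on both sides. The bonds of the phenylamino group and the furan ring stay as drawn.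

That leaves us with some open questions. How long are the two new contacts at the saddle point? How much bonding do we find in each of them, and how much in the old bonds? Which partner gives up electrons? And how high is the barrier? The source of both geometries and energies is the neural network potential OrbMol v2. The potential was fitted to ωB97M-V/def2-TZVPD. Geometries and energies both include a correction from a small network trained on related steps at the potential's target DFT level.

We take the geometry first. The saddle point shows C6-C8 at 2.16 Å and C7-O5 at 2.31 Å. For scale, the calculation gives C6-C8 of length 1.50 Å at the product end of the path and C7-O5 measuring 1.45 Å at the end of the path.

Next we want a measure of bonding, and GFN2-xTB provided charges and Wiberg bond orders. The new contacts stand at a bond order of 0.27 for C6-C8 in the transition state and a bond order of 0.18 for C7-O5. The alkene bond and the bond between carbon and nitrogen in the nitrile oxide show a bond order of 1.69 for C6-C7 and a bond order of 2.05 for C8-N4. Between nitrogen and oxygen we find a bond order of 1.38 for N4-O5.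

Which way does charge go between the partners? In the calculation, the substrate has given up electron density at the transition state, and the fluorophenyl nitrile oxide has taken up electron density at the saddle point.

Now we turn to the energy. For what comes next, the scale is gas-phase electronic energy, from the separated molecules. How high is the saddle point? The computation returns a 9.1 kcal/mol barrier. And how do the two sides of our equation compare? For this step we write down an energy of reaction of -51.7 kcal/mol between the isolated, relaxed molecules of both sides. The barrier is that of a single initial conformer.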